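Student: What has to happen for `[H]/N=[CH:8]/[C:6](=C)C` and `N[NH2:1]` to give `C=CC` and `[H]/N=C/NN`, and what does it cost?

Begin with the bonds. C6-H1 forms and C8-N1 forms; N1-H1 breaks and C6-C8 breaks. Now read the labelled structures, `[H]/N=[CH:8]/[C:6](=C)C` and `N[NH2:1]`. C8 is the imine carbon, double-bonded to a nitrogen that carries one hydrogen. C6 is the alkene carbon next to it, bearing a methyl group and the terminal methylene group. N1 is one nitrogen of the second reactant, bonded to the other nitrogen and to H1. In the products, N1 holds the place on C8 that C6 held in the reactant, and the former H1 sits on C6. The four reacting atoms C6, C8, N1 and H1 form a ring of four atoms at the transition state.

That leaves several open questions. How long are the four changing bonds at the saddle point? Do the exchange of partners at C8 and the hydrogen transfer stand equally far along there? And how high is the barrier for such a four-membered arrangement?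

The RGD1 data set gives the saddle point and the energies: electronic energies at B3LYP-D3/TZVP in the gas phase, each side as the set optimised it, each molecule on its own. Ours, on the set's geometries, are the bond orders (Wiberg, IAO basis) and the IAO charges, at B3LYP-D3(BJ)/def2-SVP. The set assigned the saddle point to this reaction with a trained classifier, and it reports no path followed from it at a DFT level.

For the geometry, the optimised saddle point has 1.85 Å for C6-H1 and 1.52 Å for C8-N1 and 1.08 Å for N1-H1 and 2.36 Å for C6-C8 at the transition state. Distances alone give no share of change, and the bond orders supply that. Take the two bonds at C8: C6-C8 stands at 75% of its change in bond order, and C8-N1 stands at 72% of its change in bond order. Setting these two side by side, at the transition state, C6-C8 and C8-N1 are about equally far along. Then the two bonds to H1: N1-H1 stands at 26% of its change in bond order at the transition state, and C6-H1 stands at 17% of its change in bond order. How does the carbon exchange compare with the hydrogen transfer? On the forming side, at the transition state, C8-N1 is further along than C6-H1. On the breaking side, at the transition state, C6-C8 is further along than N1-H1.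

Where does all this place the saddle point between the two sides? Counting every changing bond, on average the four forming and breaking bonds stand at 47% of their change in bond order at the transition state, and this is a central transition state.

Now the energies. The computed climb is a barrier above the separate reactants that comes to 68.1 kcal/mol. Comparing the two sides, the calculation finds a reaction energy of -5.1 kcal/mol. The back reaction of the two products faces a 73.2 kcal/mol reverse barrier above the separate products.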